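`C1CC1[N+:9](=[CH2:4])[O-:8].CN(C)[CH:2]=[CH2:3]`

Take nothing on trust, and begin with what the drawing itself shows. One molecule has a nitrogen, N9, that carries a cyclopropyl ring and a formal positive charge. N9 has two further neighbours: C4, a methylene end joined to it by a double bond, and O8, which bears a formal negative charge. The other molecule has a double bond between C2 and C3. C2 carries a dimethylamino group, and C3 is a methylene end with no substituent.

The reaction as drawn is `C1CC1[N+:9](=[CH2:4])[O-:8].CN(C)[CH:2]=[CH2:3]>>CN(C)[C@@H:2]1[CH2:4][N:9](C2CC2)[O:8][CH2:3]1`.

The step drawn here, read from left to right, is a 1,3-dipolar cycloaddition of a nitrone to an alkene.

Now read the two sides against each other, atom by atom. On the right, C4 is bonded to C2 and O8 is bonded to C3, so two bonds form. Walk around the new ring and count: C2, C4, N9, O8, C3, which makes five atoms. C4-N9 drops to a single bond, and C2-C3 drops to a single bond. Between N9 and O8 the drawing shows a single bond on both sides. The dimethylamino group stays on C2, and the cyclopropyl ring stays on N9.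

That is all the drawing can vouch for. Everything beyond it has to come from the calculation, whose terms need stating at the outset: unless something else is named, barriers are counted from the complex of the two partners and given in electronic energy, in the gas phase, at B3LYP-D3(BJ)/def2-SVP. For the bonds, bond orders are Wiberg bond orders in the IAO basis.

How far does C4 stand from C2 at the opening of the stretch in which the bonds change, and O8 from C3? The point at 1% of the stretch of the path in which the bonds change has an electronic energy at B3LYP-D3(BJ)/def2-SVP in the gas phase of 9.9 kcal/mol above the complex of the two partners, with 2.68 Å for C4-C2 (bond order 0.05), 2.59 Å for O8-C3 (0.05).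

Where along that stretch does the transition state lie? The transition state lies at 53% of the stretch of the path in which the bonds change. At the transition state the reacting atoms form a ring of five atoms, and its shape is endo.

What separates C4 from C2 at that saddle point, and O8 from C3? The point at 53% of the stretch of the path in which the bonds change has an electronic energy at B3LYP-D3(BJ)/def2-SVP in the gas phase of 24.6 kcal/mol above the complex of the two partners, with 2.07 Å for C4-C2 (bond order 0.46), 2.09 Å for O8-C3 (0.39).

How high is that summit? Computed, the climb comes out as a 24.6 kcal/mol barrier in electronic energy above the complex of the two partners at B3LYP-D3(BJ)/def2-SVP in the gas phase. Beside it stands a 27.3 kcal/mol barrier in electronic energy above the complex of the two partners at ωB97M-V/def2-TZVP//B3LYP-D3(BJ)/def2-SVP in the gas phase.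

How much have the two forming bonds changed at the transition state? The two forming bonds have made 44% of their change in bond order at the transition state, on average: by that measure (under 40% early, over 60% late) it is central; where it lies on the way, in per cent of the stretch, is another measure. The path has a single stage.

And at the close of the stretch, what do C4-C2 and O8-C3 measure? The point at 98% of the stretch of the path in which the bonds change has an electronic energy at B3LYP-D3(BJ)/def2-SVP in the gas phase of 3.0 kcal/mol below the complex of the two partners, with 1.60 Å for C4-C2 (bond order 0.93), 1.59 Å for O8-C3 (0.87).

From the point at 98% of that stretch the energy has 7.3 kcal/mol yet to fall to the minimum at the product end of the path. The calculation gives a reaction energy that comes to -10.3 kcal/mol in electronic energy between the minima at the two ends of the path at B3LYP-D3(BJ)/def2-SVP in the gas phase.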